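`C=C/[CH:7]=[N+:4](/C)[CH2-:3].N#CC[CH:6]=[CH2:1]`

Look at the two reactions on the board. You meet `C=C/[CH:7]=[N+:4](\[CH2-:3])C` in both, with a methyl group on N4, a vinyl group on C7 and a methylene end at C3. Its partner is an alkene with a methylene end at C1 and one group on C6. What changes? Only that group: cyanomethyl in `[CH2:1]=[CH:6]CC#N`, methylseleno in `[CH2:1]=[CH:6][Se]C`. Two bonds form, C7-C6 and C3-C1, and a ring of five atoms closes. Where does the group sit, then? Directly on C6, an atom that gains a bond.

What would you forecast from the drawings alone? The forecaster reasoned that a saturated carbon would insulate the cyano group from C6, and it expected that alkene to behave like a simple alkyl-substituted one. The forecaster reasoned that selenium directly on C6 would pull the alkene's empty orbital down and would ease the charge imbalance at that atom. The forecaster concluded that the methylseleno member would have the lower barrier, and it guessed the size of the gap too.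

The level is ωB97M-V/def2-TZVP//B3LYP-D3(BJ)/def2-SVP in the gas phase and the energies are given in electronic energy, unless something else is named; a barrier is counted from the separated molecules. The members are compared by their exo transition states, and the endo ones are left out. On the direction, the blind forecast that the methylseleno member would have the lower barrier does not hold: the barrier in electronic energy above the separated molecules at ωB97M-V/def2-TZVP//B3LYP-D3(BJ)/def2-SVP in the gas phase for the methylseleno member, 3.0 kcal/mol, is higher than that for the cyanomethyl member, -2.0 kcal/mol. The blind forecast of 2.0 kcal/mol for the gap by which the methylseleno member would lie below the other, both barriers taken in electronic energy above the separated molecules at ωB97M-V/def2-TZVP//B3LYP-D3(BJ)/def2-SVP in the gas phase, came out 7.0 kcal/mol too large. So what is the gap itself? The barrier in electronic energy above the separated molecules at ωB97M-V/def2-TZVP//B3LYP-D3(BJ)/def2-SVP in the gas phase of the methylseleno member lies 5.0 kcal/mol above that of the cyanomethyl member.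

Now open up each transition state. Bond orders are Wiberg bond orders in the IAO basis and charges are IAO charges, at B3LYP-D3(BJ)/def2-SVP. Begin with the atom that carries the group: the charge on C6 at the transition state of the methylseleno member, -0.34 e, is more negative than that at the transition state of the cyanomethyl member, -0.18 e. How far along are you on the path? The transition state is early in both members. Turn now to the two new bonds in the methylseleno member: at the transition state of the methylseleno member, C7-C6 is less advanced than C3-C1. What about the other reacting atoms and the progress of the two new bonds? The two members are about the same in the share of its change in bond order that C7-C6 has made, the share of its change in bond order that C3-C1 has made, the charge on C7, the charge on C3 and the charge on C1, all at the transition state.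

Where does the step end? The reaction energy in electronic energy between the separate, relaxed molecules of the two sides at ωB97M-V/def2-TZVP//B3LYP-D3(BJ)/def2-SVP in the gas phase for the cyanomethyl member, -69.6 kcal/mol, is lower than that for the methylseleno member, -66.1 kcal/mol.

And the two barriers from the geometry calculation? The barrier in electronic energy above the separated molecules at B3LYP-D3(BJ)/def2-SVP in the gas phase for the cyanomethyl member, -5.7 kcal/mol, is lower than that for the methylseleno member, -1.5 kcal/mol.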